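`c1ccc(Cn2cc([C:1](Cc3ccccc3)=[O:5])nn2)cc1.[IrH+:6]<-1<-2<-3<-4<-5([O:4]CC[NH:3]5C)<-[c]5([c-]4(C)[c]3([c]1([c]25C)C)C)C`

The triazole ring with a benzyl group on its nitrogen, the second benzyl group on C1, and the methyl-bearing ring on Ir6 stay the same on both sides of the step, as does the chain that joins N3 to O4 and the methyl group on N3. The step in full is this one: `c1ccc(Cn2cc([C:1](Cc3ccccc3)=[O:5])nn2)cc1.[IrH+:6]<-1<-2<-3<-4<-5([O:4]CC[NH:3]5C)<-[c]5([c-]4(C)[c]3([c]1([c]25C)C)C)C>>c1ccc(Cn2cc([C@@H:1](Cc3ccccc3)[OH:5])nn2)cc1.[Ir+:6]<-1<-2<-3<-45(<-[c]6([c]4([c-]3(C)[c]1([c]62C)C)C)C)[N:3](C)CC[O:4]5`

The step is the reduction of a carbonyl group by an iridium hydride and the amine bound beside it. Before the step, the substrate is a ketone: C1 carries the triazole ring, a benzyl group and the carbonyl oxygen O5. The ligands of Ir6 at the start include pentamethylcyclopentadienyl and an amino alkoxide. The amino end N3 and the alkoxide end O4 both sit on Ir6 and form a chelate ring with it, N3 carries H3, and Ir6 carries the hydride H6. The neural network potential OrbMol v2 yielded the energies and structures.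

As drawn, C1-H6 and O5-H3 form, and Ir6-H6 and N3-H3 break. After the step, C1 is an alcohol carbon and a drawn stereocentre, holding the former H6 beside the hydroxyl group of O5, while Ir6 keeps its ring ligand, N3 and O4. The whole is neutral, as the charges drawn on the metal and on its ring cancel. At the start and at the end the two molecules form a single complex.

The drawing leaves several matters open. Do H6 and H3 travel in step, or does one go ahead of the other? How do the other bonds around the reacting centres respond? How does the substrate sit against the metal complex at the saddle point? Which end of the step lies lower in energy, and what does the crossing cost?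

The moving hydrogens come first. Ir6-H6 is 1.59 Å in the reactant form and 1.95 Å at the saddle. In the reactant form N3-H3 is 1.02 Å, at the transition state 1.09 Å. The hydride still bridges metal and carbon at the saddle point, nearer to carbon, while the proton is on the move. The two transfers have these angles: the angle Ir6-H6-C1 is 153° in the transition state, and the angle N3-H3-O5 is 167° in the transition state. At the saddle point C1-H6 is 1.24 Å, in the product form 1.10 Å. The saddle-point length of O5-H3 is left out, as the method fixes it less well. In the product form O5-H3 is 0.98 Å.

The carbonyl unit and the chelate answer the question on the other bonds. O5-C1 passes from 1.21 Å in the reactant form to 1.31 Å in the transition structure and to 1.41 Å in the product form. Ir6-N3 goes from 2.16 Å in the reactant form to 2.12 Å at the saddle and to 1.98 Å in the product form. Ir6-O4 is 2.07 Å in the reactant form, 2.00 Å in the transition state and 1.96 Å in the product form.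

The energies settle the last question. OrbMol v2 approximates ωB97M-V/def2-TZVPD, and a small network taught at this level on similar steps corrected the electronic energies. Zero-point energy is not part of the electronic energies, and a hydrogen moves in this step. Gas-phase electronic energy is meant, measured from the starting minimum. The step needs a climb of 15.9 kcal/mol to the saddle point. The barrier starts from one conformer and arrangement of the partners, and a lower one may exist. The aromatic ring on C1 faces the ring ligand of Ir6, and the opposite arrangement was not computed. End minus start is 0.7 kcal/mol, too little to call one the lower. Only this one step of the cycle was computed.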